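Two bonds have to be made in `CC(=O)[C:3]#[N+:2][N-:8]C.CCC[C:9]#[N:5]>>CCC[c:9]1[n:8](C)[n:2][c:3](C(C)=O)[n:5]1`: C3-N5 and N8-C9, and no bond has to break outright. The step drawn here, read from left to right, is a 1,3-dipolar cycloaddition of a nitrile imine to a nitrile. The molecule on the left is the nitrile imine, an open chain of C3, N2 and N8. C3 is joined to N2 by a triple bond, and N2 is joined to N8 by a single bond. N2 carries the formal plus charge and N8 the formal minus charge, so the molecule is neutral overall. Beyond the chain, C3 bears an acetyl group, bonded through its carbonyl carbon, and N8 bears a methyl group. The partner is a plain nitrile: C9 is joined to N5 by a triple bond, N5 has no other neighbour, and C9 carries a straight propyl chain. This molecule has no charged atom and no other functional group. As drawn, C3 pairs with N5 and N8 pairs with C9, so each new bond joins a carbon to a nitrogen. The triple bonds C3-N2 and N5-C9 both survive as links, and each is drawn as a ring bond on the right. No hydrogen moves and no atom is lost: the right-hand side holds every atom of the two molecules on the left. The product is a triazole, a new ring of five atoms closed by C3-N5 and N8-C9, with the formal charges gone. In it C3 has the acetyl group, C9 the propyl chain and N8 the methyl group, while N2 and N5 carry no substituent. Gas phase, electronic energies, barriers from the separated molecules; the geometries come from B3LYP-D3(BJ)/def2-SVP. At B3LYP/def2-SVP this step's barrier is 8.1 kcal/mol, at B3LYP-D3(BJ)/def2-SVP 2.6 kcal/mol: a move by -5.5 kcal/mol. That move has a median of -5.5 kcal/mol in its class (32 steps computed alike) and runs from -6.8 kcal/mol to -4.6 kcal/mol in eight of ten: this step lies inside that span. What to allow for on a next step of this class computed alike: 1.3 kcal/mol around the barrier at B3LYP/def2-SVP with the class's median added, as in eight of ten or more of these steps. For this step too the sum came within the allowance: 2.6 kcal/mol, 0.0 kcal/mol from its barrier at B3LYP-D3(BJ)/def2-SVP; taken as it is, the barrier at B3LYP/def2-SVP misses that at B3LYP-D3(BJ)/def2-SVP by 5.5 kcal/mol; this step is itself among the 32 steps counted.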